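`C[Si](C)(C)OC[CH2:6][C:4](=O)[N:7]=[N+:3]=[N-:5]`

The reacting atoms of this molecule lie at its carbonyl end: the carbonyl carbon C4 bears the methylene carbon C6 on one side and the azide nitrogen N7 on the other, and N7 carries the rest of the azide, N3 and then the terminal N5. C6 is the end of a two-carbon chain whose other end holds an oxygen capped by a trimethylsilyl group. The step as drawn is `C[Si](C)(C)OC[CH2:6][C:4](=O)[N:7]=[N+:3]=[N-:5]>>C[Si](C)(C)OC[CH2:6][N:7]=[C:4]=O.[N:3]#[N:5]`. The step drawn here, read from left to right, is a Curtius rearrangement. The left side is one molecule, the acyl azide `C[Si](C)(C)OC[CH2:6][C:4](=O)[N:7]=[N+:3]=[N-:5]`. The right side is two molecules: the isocyanate `C[Si](C)(C)OC[CH2:6][N:7]=[C:4]=O` and dinitrogen, `[N:3]#[N:5]`, whose two atoms are N3 and N5. One bond is new on the product side: C6-N7 forms, which puts the methylene carbon directly on the nitrogen that was part of the azide. Two bonds are gone: C6-C4 breaks, which takes the carbonyl carbon out of the chain, and N7-N3 breaks, which frees the two outer nitrogens as a separate molecule. C4-N7 rises to a double bond, drawn single on the left. N3-N5 is drawn double on the left and triple on the right. The formal plus charge on N3 and the formal minus charge on N5 are gone on the right, where no atom carries a formal charge. Throughout this class one molecule becomes two; a reaction energy here is the product side's energy less the reactant side's, taken between the separate, relaxed molecules of the two sides; a single level serves throughout, B3LYP-D3(BJ)/def2-SVP in the gas phase, for geometries and harmonic frequencies too; each species counts as an ideal gas at 1 atm, 298.15 K. For this step the calculation gives a reaction energy of -44.7 kcal/mol in electronic energy and of -56.6 kcal/mol in free energy: its correction is -11.9 kcal/mol. One molecule ends as two, so vibration has turned into free motion: the entropy term alone comes to -10.5 kcal/mol; zero-point energy and thermal enthalpy make up the other -1.4 kcal/mol of the correction. Whatever the class, over 8,144 computed steps in which one molecule becomes two, the largest with 24 non-hydrogen atoms, the correction has a median of -15.1 kcal/mol, and four in five lie between -17.1 kcal/mol and -13.3 kcal/mol; so a step of no known class is estimated by its electronic reaction energy less 15.1 kcal/mol, with 2.0 kcal/mol as the margin. That margin comes from the steps counted, most of which lose a small molecule, and does not hold for every class: many steps that split a molecule take off about 18 kcal/mol. For the 224 steps counted in this class alone the correction has a median of -12.7 kcal/mol and spans -13.3 kcal/mol to -12.0 kcal/mol in four cases of five; this step lies over that range. For a further step of the class: take 12.7 kcal/mol off its electronic reaction energy to obtain the one in free energy; margin 0.7 kcal/mol (how far that range reaches from its median); the two margins come from how far the corrections scatter; the error of the level itself is in neither. On this step, by the count of molecules alone, -44.7 kcal/mol less 15.1 kcal/mol gives -59.8 kcal/mol, 3.2 kcal/mol from the computed -56.6 kcal/mol: outside the count's margin of 2.0 kcal/mol. The class's rule yields -44.7 kcal/mol less 12.7 kcal/mol, that is -57.4 kcal/mol, and leaves 0.8 kcal/mol to the computed -56.6 kcal/mol: outside the class's margin of 0.7 kcal/mol; of the two the class's rule lands nearer. With the geometries unchanged, a better level, ωB97M-V/def2-TZVP, gives this step an electronic reaction energy of -53.7 kcal/mol.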